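`OC[C:9](/[CH:5]=[CH:6]\[CH:3]=[CH2:2])=[CH2:8]>>OC[C:9]1=[CH:5][CH:6]=[CH:3][CH2:2][CH2:8]1`

`CC(C)(C)O[C:9](/[CH:5]=[CH:6]\[CH:3]=[CH2:2])=[CH2:8]>>CC(C)(C)O[C:9]1=[CH:5][CH:6]=[CH:3][CH2:2][CH2:8]1`

Each of the two reactions drawn here, read from left to right, is a 6 pi electrocyclic ring closure.

Both reactions start from the same six-carbon chain, running C2, C3, C6, C5, C9, C8, with double bonds drawn at C2-C3, C6-C5 and C9-C8; each reactant is an open-chain conjugated triene. Its two methylene ends, C2 and C8, become joined: C2-C8 forms, and no bond breaks. C2-C3, C6-C5 and C9-C8 each drop to a single bond, while C3-C6 and C5-C9 each rise to a double bond. The two reactants differ in one group, the one on C9. In the hydroxymethyl member, C9 carries a carbon that bears a hydroxyl group. In the tert-butoxy member, C9 carries an oxygen linked to a carbon with three methyl groups, which makes this reactant an enol ether. C9 neither gains nor loses a bond to a neighbour, but it sits next to C8, one end of the new bond, and its own bonds to C5 and C8 change order. C2, C3, C5 and C6 carry hydrogen alone. Each product is a cyclohexadiene, a six-membered ring of the same six carbons, with C2 and C8 as neighbouring methylene carbons and the group still on C9.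

For either member a barrier is the height above the reactant at its lowest located minimum; the energies in both media rest on the geometries optimised in the gas phase; all barriers here are electronic energies from one level, B3LYP-D3(BJ)/def2-SVP; a gap is called only where it is larger than 1.0 kcal/mol.

The barriers in the gas phase are 26.0 kcal/mol for the hydroxymethyl member and 27.3 kcal/mol for the tert-butoxy member, a gap of 1.3 kcal/mol with the hydroxymethyl member as the lower.

In a conductor-like polarizable continuum model of toluene, the hydroxymethyl member has a barrier of 25.9 kcal/mol and the tert-butoxy member one of 27.4 kcal/mol; the hydroxymethyl member's is the lower by 1.5 kcal/mol.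

The hydroxymethyl member's barrier moves by -0.1 kcal/mol from the gas phase to the conductor-like model of toluene, the tert-butoxy member's by +0.1 kcal/mol; taken as the tert-butoxy member's barrier less the hydroxymethyl member's, the gap is +1.3 kcal/mol in the gas phase and +1.5 kcal/mol in the conductor-like model of toluene, a move of 0.2 kcal/mol.

Over 108 counted pairs, made of 88 reactions of this class, a single barrier moves by a median of 0.1 kcal/mol, the gap of a pair by a median of 0.1 kcal/mol, signs left aside; eight of ten gaps keep within 0.3 kcal/mol; among the 74 pairs with a called gap in the gas phase the order is the same in the conductor-like model of toluene for 70, the other way round for none and too close to call for 4; this pair is among those counted.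

Turning to a further pair of the class, the gap in the conductor-like model of toluene is estimated as the gap in the gas phase, plus or minus 0.3 kcal/mol in eight cases of ten; against a gap's 0.1 kcal/mol, a barrier's own median move is 0.1 kcal/mol: no more; how true the continuum model is lies outside these numbers.

Here the gap moves by 0.2 kcal/mol and so lies within the 0.3 kcal/mol that eight of ten keep; the order of the two holds, with the hydroxymethyl member the lower in the gas phase as in the conductor-like model of toluene.

How often such an estimate holds was counted on some computed cases of the class; for further cases it may hold less often.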